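`CCC(=O)[N-:4][N+:2](C)=[CH2:8].CS[C:5]#[C:3]C>>CCC(=O)[N:4]1[N:2](C)[CH2:8][C:5](SC)=[C:3]1C`

`CCC(=O)[N-:4][N+:2](C)=[CH2:8].C[C:3]#[C:5]CO>>CCC(=O)[N:4]1[N:2](C)[CH2:8][C:5](CO)=[C:3]1C`

As drawn, from left to right, either reaction is a 1,3-dipolar cycloaddition of an azomethine imine to an alkyne.

The single change between the two structures lies in the alkyne: the methylthio member carries a methylthio group on C5, and the hydroxymethyl member carries a hydroxymethyl group on that atom, so that in each member the varied group stands directly on a carbon that gains a bond. In the methylthio member sulfur is attached to C5; in the hydroxymethyl member a methylene carbon bearing a hydroxyl group is attached there. C3, the other end of the C5-C3 triple bond, bears a methyl group in both alkynes. The azomethine imine is the same molecule in both reactions. Its N2 carries a methyl group and a formal positive charge and is double-bonded to the methylene carbon C8, while N4 carries a propanoyl group and a formal negative charge. Two bonds form in both reactions, C8-C5 and N4-C3, and as drawn no bond breaks. C8-N2 drops to a single bond, and C5-C3 becomes a double bond. Each product is a five-membered ring with two adjacent nitrogen atoms and one carbon-carbon double bond. That double bond joins C3 and C5, and the varied group remains on C5.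

Which barrier is the lower is said only for gaps over 1.0 kcal/mol; the numbers compared are barriers at B3LYP-D3(BJ)/def2-SVP in the gas phase; for either member a barrier is the height above the separated molecules; both kinds of energy are computed on one set of geometries, optimised at B3LYP-D3(BJ)/def2-SVP, with the harmonic frequencies from there; to get the zero-point-corrected energy, the harmonic vibrations' zero-point energy is added to the electronic energy.

For the methylthio member the barrier in electronic energy is 6.9 kcal/mol, for the hydroxymethyl member it is 9.1 kcal/mol; the methylthio member's is the lower by 2.2 kcal/mol.

In the zero-point-corrected energy one finds a barrier of 8.0 kcal/mol for the methylthio member and of 10.5 kcal/mol for the hydroxymethyl member: the methylthio member has the lower barrier, by 2.5 kcal/mol.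

The barriers move by +1.1 kcal/mol for the methylthio member and by +1.4 kcal/mol for the hydroxymethyl member between electronic energy and the zero-point-corrected energy; with its sign, as the hydroxymethyl member's barrier less the methylthio member's, the gap reads +2.2 kcal/mol and then +2.5 kcal/mol: a move of 0.3 kcal/mol.

Over 99 counted pairs, made of 121 reactions of this class, the median size of a barrier's move is 1.0 kcal/mol, that of a gap's move 0.2 kcal/mol; 0.3 kcal/mol or less is the move of eight gaps in ten; 71 of the pairs have a gap that is called in electronic energy: in the zero-point-corrected energy the order is kept in 70 of these, turned round in none and too close to call in 1; this pair is one of those counted.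

Where a further pair of the class comes in, take the gap in electronic energy as the estimate of the gap in the zero-point-corrected energy, usually to within 0.3 kcal/mol; against a gap's 0.2 kcal/mol, a barrier's own median move is 1.0 kcal/mol: twice as much or more; the 0.3 kcal/mol comes from the spread of the gaps' moves and says nothing of the error of the harmonic treatment.

This pair's own move of the gap, 0.3 kcal/mol, lies within the 0.3 kcal/mol that covers eight cases of ten; and the order stands: the lower barrier is the methylthio member's in electronic energy and in the zero-point-corrected energy.

How often such an estimate holds was counted on some computed cases of the class; for further cases it may hold less often.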